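`CS(=O)(=O)[N:9]=[N+:1]=[N-:8].CC/[CH:3]=[CH:6]/C=O`

Two bonds have to be made: N9-C3 and N8-C6. As drawn, the reaction is `CS(=O)(=O)[N:9]=[N+:1]=[N-:8].CC/[CH:3]=[CH:6]/C=O>>CC[C@@H:3]1[N:9](S(C)(=O)=O)[N:1]=[N:8][C@H:6]1C=O`. Nothing is drawn as broken outright, yet N9-N1 drops to a single bond and C3-C6 drops to a single bond. N1-N8 is drawn double on both sides.

As drawn, from left to right, this step is a 1,3-dipolar cycloaddition of an azide to an alkene.

On the azide, N9 carries the methylsulfonyl group, N1 in the middle bears the formal positive charge and N8 at the end bears the formal negative charge. On the alkene, C3 carries an ethyl group and C6 carries the aldehyde group. N9 goes to C3 and N8 goes to C6, so a ring of five atoms closes: C3, N9, N1, N8 and C6. In that ring the methylsulfonyl group stays on N9, the ethyl group on C3 and the aldehyde group on C6.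

Two conventions carry through the path. Unless something else is named, barriers are counted from the complex of the two partners and given in electronic energy, in the gas phase, at B3LYP-D3(BJ)/def2-SVP. Bond orders are Wiberg bond orders in the IAO basis and charges are IAO charges.

What lengths do N9-C3 and N8-C6 have at the opening of the stretch in which the bonds change? 1% of the way along the stretch of the path in which the bonds change, the electronic energy at B3LYP-D3(BJ)/def2-SVP in the gas phase lies 10.0 kcal/mol above the complex of the two partners; N9-C3 measures 2.46 Å (bond order 0.07), N8-C6 measures 2.78 Å (0.03).

Where does the transition state lie? The transition state lies at 46% of the stretch of the path in which the bonds change.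

How high does the transition state stand? The calculation gives a barrier of 19.5 kcal/mol in electronic energy above the complex of the two partners at B3LYP-D3(BJ)/def2-SVP in the gas phase. The same saddle point carries a barrier of 22.2 kcal/mol in electronic energy above the complex of the two partners at ωB97M-V/def2-TZVP//B3LYP-D3(BJ)/def2-SVP in the gas phase.

What do N9-C3 and N8-C6 measure at the transition state? 46% of the way along the stretch of the path in which the bonds change, the electronic energy at B3LYP-D3(BJ)/def2-SVP in the gas phase lies 19.5 kcal/mol above the complex of the two partners; N9-C3 measures 2.03 Å (bond order 0.39), N8-C6 measures 2.26 Å (0.31).

At the transition state the reacting atoms form a ring of five atoms, and the carbonyl group on C6 is s-cis, its oxygen on the same side of its bond to C6 as the double bond C3-C6.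

How far have the bond changes come at the transition state? Judged by how far the bond changes have come at the transition state, 37% on average (under 40% early, over 60% late), the transition state is early; the per cent of the stretch says where it lies on the way, which is another measure. Along the path the bonds change in one stage.

What do N9-C3 and N8-C6 measure beyond the transition state? 73% of the way along the stretch of the path in which the bonds change, the electronic energy at B3LYP-D3(BJ)/def2-SVP in the gas phase lies 9.9 kcal/mol above the complex of the two partners; N9-C3 measures 1.71 Å (bond order 0.75), N8-C6 measures 1.97 Å (0.63). At 73% of that stretch the path is not yet at its end: the energy there lies 21.8 kcal/mol above the minimum at the product end of the path. For the step as drawn the calculation finds a -11.9 kcal/mol reaction energy in electronic energy between the minima at the two ends of the path at B3LYP-D3(BJ)/def2-SVP in the gas phase.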